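The forecaster thought of a group transfer of the ene type on seeing `N[CH:3]([NH:7]O)[CH2:8]O.[CH2:6]=[CH2:2]>>O[CH2:8][CH2:2][CH3:6].N/[CH:3]=[N:7]\O`. What can be read from the drawing alone? Partner A is `N[CH:3]([CH2:8]O)[NH:7]O`, which bears C3, H7, N7 and C8, and partner B is `[CH2:6]=[CH2:2]`, which bears C2 and C6. C3 carries an amino group, N7 and C8. N7 carries a hydroxyl group and H7, and C8 is a methylene carbon bearing a hydroxyl group. C2 and C6 are joined by the double bond of partner B. C8-C3 and H7-N7 break, while C8-C2 and C6-H7 form. C3-N7 rises to a double bond and C2-C6 drops to a single bond. The six atoms C2, C6, H7, N7, C3 and C8 make up the ring of the transition state.

The forecaster reasoned that the groups on C3 would weaken C8-C3 and help the fragmentation. It reasoned that cleaving a carbon-carbon sigma bond in a single move would still be intrinsically costly. Moving C8 onto an unactivated alkene carbon should be demanding, and the forecaster expected a barrier above those of ordinary hydrogen-transferring ene reactions. The forecaster pictured an extended geometry for the carbon transfer with C8-C2 still long at the saddle point. H7 should be partway to C6 at that point with H7-N7 moderately stretched. The forecaster judged the overall change favourable and the carbon migration demanding. The transition state should therefore be central.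

A sceptic wants the ground rules settled before any height is quoted: what follows is electronic energy at ωB97M-V/def2-TZVP on geometries from B3LYP-D3(BJ)/def2-SVP in the gas phase wherever nothing else is named, with each barrier counted from the separated molecules. What lies between the two sides once each molecule has relaxed? The calculation has a -19.9 kcal/mol reaction energy in electronic energy between the separate, relaxed molecules of the two sides at ωB97M-V/def2-TZVP//B3LYP-D3(BJ)/def2-SVP in the gas phase. And how high is the pass that leads there? With the saddle point and the minima on both sides kept as optimised at B3LYP-D3(BJ)/def2-SVP, the barrier in electronic energy above the separated molecules in the gas phase comes to 71.2 kcal/mol at B3LYP-D3(BJ)/def2-SVP, 83.7 kcal/mol at M06-2X/def2-TZVP and 85.1 kcal/mol at ωB97M-V/def2-TZVP. The blind forecast of 50.0 kcal/mol for the barrier in electronic energy above the separated molecules at ωB97M-V/def2-TZVP//B3LYP-D3(BJ)/def2-SVP in the gas phase came out 35.1 kcal/mol too low.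

Which partner carries the cost of reaching the saddle point? The electronic distortion energy of partner B at B3LYP-D3(BJ)/def2-SVP in the gas phase, 8.4 kcal/mol, is smaller than that of partner A, 80.4 kcal/mol. The 80.4 kcal/mol of electronic energy to distort partner A, the 8.4 kcal/mol of electronic energy to distort partner B and the electronic interaction energy of -17.6 kcal/mol between them add up to the barrier of 71.2 kcal/mol in electronic energy above the separated molecules at B3LYP-D3(BJ)/def2-SVP in the gas phase. Which orbitals face each other across the two partners? The gap from the HOMO of partner B to the LUMO of partner A at B3LYP-D3(BJ)/def2-SVP, 8.5 eV, is larger than the gap from the HOMO of partner A to the LUMO of partner B at B3LYP-D3(BJ)/def2-SVP, 6.3 eV.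

What do the electrons do on the way up? For that question a convention is needed: the charges are IAO charges and the bond orders are of Wiberg's kind, in the IAO basis, at B3LYP-D3(BJ)/def2-SVP. Partner A has given up 0.20 e of charge at the transition state, and partner B has taken up 0.20 e of charge at the transition state. For the atom receiving H7, compare C6 with a charge of -0.27 e at the reactant end of the path with C6 with a charge of -0.46 e at the transition state. The migrating carbon gives the second pair to compare, C8 with a charge of -0.07 e at the reactant end of the path and C8 with a charge of -0.27 e at the transition state.

Now the geometry. How open is the contact between C8 and C2? The optimised path has a C8-C2 distance of 1.53 Å at the product end of the path, and the saddle point has a C8-C2 distance of 2.32 Å at the transition state. The forecast of 2.20 Å for C8-C2 came out 0.12 Å too short, which counts as a hit. And the bond that H7 leaves? Its starting value is an H7-N7 distance of 1.02 Å at the reactant end of the path, and the saddle point has an H7-N7 distance of 1.12 Å at the transition state. The forecast of 1.30 Å for H7-N7 came out 0.18 Å too long. The bond that H7 is making comes with a C6-H7 distance of 1.10 Å at the product end of the path and a C6-H7 distance of 1.65 Å at the transition state. For the carbon-carbon bond that breaks, the optimised structures have a C8-C3 distance of 1.54 Å at the reactant end of the path and a C8-C3 distance of 2.49 Å at the transition state.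

Distances leave one question open: how far has each bond travelled? Bond orders are the measure to consult. The bond order of C6-H7 at the transition state, 0.20, is smaller than that of C8-C2, 0.40, and the bond order of H7-N7 at the transition state, 0.67, is larger than that of C8-C3, 0.24. The other pair has a bond order of 1.34 for C3-N7 at the transition state and a bond order of 1.53 for C2-C6. Set against the values at the product end, what share of the way has been covered? C8-C3 has covered 75% of the way to its product bond order at the transition state, and C8-C2 has covered 40% of the way to its product bond order. H7-N7 has covered 26% of the way to its product bond order, and C6-H7 has covered 21% of the way to its product bond order. How do the bonds stand against one another? C8-C3 is further along than H7-N7 at the transition state, and along the path H7-N7 and C6-H7 change together. The path has a single stage. The four forming and breaking bonds have made 40% of their change in bond order on average at the transition state. The blind forecast that the transition state would be central holds: the transition state is central.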